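A forecaster working blind has the drawn structures, the bonds that change, the level, the medium and the question, and it has no number from the calculation. The reaction on the page is `O=[N+]([O-])c1cccc([N:2]=[N+:4]=[N-:3])c1.N#C/[CH:8]=[CH:1]\C#N>>N#C[C@H:8]1[N:2](c2cccc([N+](=O)[O-])c2)[N:4]=[N:3][C@H:1]1C#N`. The step drawn here, read from left to right, is a 1,3-dipolar cycloaddition of an azide to an alkene. Partner A is `[N-:3]=[N+:4]=[N:2]c1cccc([N+](=O)[O-])c1`, which bears N2, N3 and N4, and partner B is `N#C/[CH:8]=[CH:1]\C#N`, which bears C1 and C8. The aryl ring, which also bears a nitro group, is bonded to N2. N3 is the terminal nitrogen of the chain and N4 is its central nitrogen. C1 and C8 are joined by the double bond, and each carries one cyano group. N2-C8 and N3-C1 form, and a ring of five atoms closes: C8, N2, N4, N3 and C1. C8-C1 drops to a single bond. N2-N4 drops to a single bond as well.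

The forecaster reasoned that the two cyano groups make the alkene strongly electron-poor. It mistook the terminal N3 for the more nucleophilic end of the chain, which in an azide is the substituted nitrogen, and so reasoned that N3-C1 should run ahead of N2-C8. The forecaster argued that the nitro group should weaken the donation from the azide and that the aryl ring should hold N2-C8 back further. It expected N3-C1 to be the shorter forming bond at the transition state and N2-C8 to be noticeably longer. The forecaster reasoned that two molecules combine in this step, so entropy should add a penalty on top of the electronic barrier. It expected the nitro group to raise that electronic barrier. The forecaster reasoned that the reaction should be exergonic, and it judged that the forming bonds should still be some way from final at the transition state, so it expected a central transition state, neither very early nor late.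

One question for the calculation is how close N2 stands to C8 at the saddle point. The optimised structure has an N2-C8 distance of 2.06 Å at the transition state. The forecast of 2.30 Å for N2-C8 came out 0.24 Å too long. The other forming bond is N3-C1, and here the calculation has an N3-C1 distance of 2.03 Å. The forecast of 2.10 Å for N3-C1 came out 0.07 Å too long, which counts as a hit. Side by side, N2-C8 at the transition state, 2.06 Å, and N3-C1, 2.03 Å, are about the same. The closed ring gives the comparison, with an N2-C8 distance of 1.47 Å at the product end of the path and an N3-C1 distance of 1.50 Å.

By bond order is meant the Wiberg bond order in the IAO basis, by charge the IAO charge, at B3LYP-D3(BJ)/def2-SVP. On this scale the saddle point carries N2-C8 with a bond order of 0.39 at the transition state and N3-C1 with a bond order of 0.44. The bonds inside the two partners stand there with N2-N4 with a bond order of 1.37, C8-C1 with a bond order of 1.34 and N3-N4 with a bond order of 2.08. N2-C8 has covered 41% of the way to its product bond order, and N3-C1 has covered 45% of the way to its product bond order. On average the two forming bonds stand at 43% of their change in bond order. Along the path the bonds change in one stage. On the look of the saddle point, the blind forecast that the transition state would be central holds: this is a central transition state.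

What does it cost to reach this structure? Here the level is M06-2X/def2-TZVP//B3LYP-D3(BJ)/def2-SVP in the gas phase, energies are told in free energy (low modes after Grimme, 1 M) and a barrier is measured from the separated molecules, save where something else is named. Partner A supplies one pair of frontier levels, the HOMO of partner A at -7.0 eV at B3LYP-D3(BJ)/def2-SVP and the LUMO of partner A at -2.8 eV at B3LYP-D3(BJ)/def2-SVP. Partner B supplies the other pair, the HOMO of partner B at -8.5 eV at B3LYP-D3(BJ)/def2-SVP and the LUMO of partner B at -3.2 eV at B3LYP-D3(BJ)/def2-SVP. Across the two partners, the gap from the HOMO of partner B to the LUMO of partner A at B3LYP-D3(BJ)/def2-SVP, 5.7 eV, is larger than the gap from the HOMO of partner A to the LUMO of partner B at B3LYP-D3(BJ)/def2-SVP, 3.9 eV. For the price of bending each partner into its saddle-point geometry, the electronic distortion energy of partner B at B3LYP-D3(BJ)/def2-SVP in the gas phase, 11.3 kcal/mol, is smaller than that of partner A, 24.8 kcal/mol. Against this stands an electronic interaction energy of -21.1 kcal/mol between the two distorted partners at the transition state at B3LYP-D3(BJ)/def2-SVP in the gas phase. The electronic climb comes out as a 15.1 kcal/mol barrier at B3LYP-D3(BJ)/def2-SVP in the gas phase, in electronic energy, above the separated molecules. The climb in free energy comes out as a 34.9 kcal/mol barrier at M06-2X/def2-TZVP//B3LYP-D3(BJ)/def2-SVP in the gas phase, in free energy (low modes after Grimme, 1 M), above the separated molecules. The blind forecast of 30.0 kcal/mol for the barrier in free energy (low modes after Grimme, 1 M) above the separated molecules at M06-2X/def2-TZVP//B3LYP-D3(BJ)/def2-SVP in the gas phase came out 4.9 kcal/mol too low.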